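The trimethylsilyl member is `C=CC[N+:7](=[CH2:6])[O-:8].C[Si](C)(C)[C:3]#[CH:4]>>C=CC[N:7]1[CH2:6][CH:4]=[C:3]([Si](C)(C)C)[O:8]1`, and the dimethoxyboryl member is `C=CC[N+:7](=[CH2:6])[O-:8].COB(OC)[C:3]#[CH:4]>>C=CC[N:7]1[CH2:6][CH:4]=[C:3](B(OC)OC)[O:8]1`. One class holds both reactions shown: taken from left to right as drawn, either one is a 1,3-dipolar cycloaddition of a nitrone to an alkyne.

Both reactions start from the same nitrone, `C=CC[N+:7](=[CH2:6])[O-:8]`, with C6 as a methylene end double-bonded to N7, a positive charge on N7 and a negative charge on O8. Its partner on the left-hand side is a terminal alkyne, with hydrogen on C4 and the group on C3: `C[Si](C)(C)[C:3]#[CH:4]` in the trimethylsilyl member and `COB(OC)[C:3]#[CH:4]` in the dimethoxyboryl member. The right-hand side of each reaction is a single molecule with a ring of five atoms, running N7, C6, C4, C3, O8 and back to N7: `C=CC[N:7]1[CH2:6][CH:4]=[C:3]([Si](C)(C)C)[O:8]1` in the trimethylsilyl member and `C=CC[N:7]1[CH2:6][CH:4]=[C:3](B(OC)OC)[O:8]1` in the dimethoxyboryl member. Two bonds are new on the right-hand side: C6-C4 and O8-C3. Between no two atoms is the link gone. C6-N7 drops to a single bond, C4-C3 drops to a double bond, and the two formal charges are gone. The one group changed is the one on C3, attached through silicon in the trimethylsilyl member and through boron in the dimethoxyboryl member. On the left-hand side it sits on an alkyne carbon, and on the right-hand side on a ring carbon, directly on an atom whose bonds change.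

The four numbers rest on the structures optimised at B3LYP-D3(BJ)/def2-SVP; right-hand side less left-hand side, taken between the separate, relaxed molecules of the two sides: that is either member's reaction energy; lower means more negative or less positive, and a lower member is named only where the two differ by more than 1.0 kcal/mol; the reaction energies compared are electronic ones, for the gas phase. For the reaction energy at B3LYP/def2-SVP the calculation returns -37.9 kcal/mol for the trimethylsilyl member and -40.2 kcal/mol for the dimethoxyboryl member; the dimethoxyboryl member's reaction energy is the lower of the two, by 2.3 kcal/mol. The reaction energies at B3LYP-D3(BJ)/def2-SVP are -46.0 kcal/mol (the trimethylsilyl member) and -47.0 kcal/mol (the dimethoxyboryl member), 1.0 kcal/mol from each other: no lower member is named. The difference, the dimethoxyboryl member's reaction energy less the trimethylsilyl member's, is itself a reaction energy: that of a formal exchange, the dimethoxyboryl member's reaction run forwards and the trimethylsilyl member's run backwards. From B3LYP/def2-SVP to B3LYP-D3(BJ)/def2-SVP, -8.1 kcal/mol is the shift of the trimethylsilyl member's reaction energy and -6.8 kcal/mol that of the dimethoxyboryl member's; with its sign, the difference is -2.3 kcal/mol before and -1.0 kcal/mol after the change, 1.3 kcal/mol apart. For 482 counted pairs from 461 reactions of the class, 0.6 kcal/mol is the median size of a difference's change, 6.6 kcal/mol that of a reaction energy's shift; in eight pairs out of ten the change is 1.2 kcal/mol or less; a lower member is named at B3LYP/def2-SVP in 345 pairs; at B3LYP-D3(BJ)/def2-SVP that member stays lower in 291, gives way in 1, and the call is too close in 53; this pair was itself counted for the class. For one more pair from the class, carry the difference at B3LYP/def2-SVP over unchanged; eight times out of ten the difference at B3LYP-D3(BJ)/def2-SVP lies within 1.2 kcal/mol of that; of the 345 ranked pairs the ranking survives in 291; a difference changes by 0.6 kcal/mol in the median, a reaction energy on its own shifts by 6.6 kcal/mol: at least twice as much; whether either level is right in itself, these counts do not say. For this pair the rule is off by 1.3 kcal/mol, a miss outside the 1.2 kcal/mol that covers eight pairs in ten; and a ranking is possible at B3LYP/def2-SVP (the dimethoxyboryl member lower) but not at B3LYP-D3(BJ)/def2-SVP.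

How often such an estimate holds was counted on some computed cases of the class; for further cases it may hold less often.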